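`Br[C:4]([CH:2]=[CH2:8])=[CH2:9].CCOC[CH:6]=[O:3]`

Student: What happens in this ring-forming reaction when the ether oxygen in the side chain of the aldehyde moves along by one atom?

Tutor: Start with the ring of six reacting atoms, C9, C4, C2, C8, O3 and C6, which you can trace in the ethoxy member: `Br[C:4]([CH:2]=[CH2:8])=[CH2:9].CCOC[CH:6]=[O:3]>>CCOC[C@@H:6]1[CH2:9][C:4](Br)=[CH:2][CH2:8][O:3]1`. The diene `[CH2:8]=[CH:2][C:4](=[CH2:9])Br` brings C9, C4, C2 and C8, and the aldehyde `CCOC[CH:6]=[O:3]` brings C6 and O3. Two bonds form, C9-C6 and C8-O3. Around them, C6-O3, C4-C9 and C2-C8 drop to single bonds and C4-C2 rises to a double bond.

The methoxymethyl member keeps that diene and takes the aldehyde `COCC[CH:6]=[O:3]`. Both side chains hold the same atoms, and both stand on C6, where C9-C6 forms. In the ethoxy member one carbon stands between C6 and the ether oxygen; in the methoxymethyl member two carbons stand there. The ether oxygen lies outside the ring in both.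

That leaves some open questions. How high is each barrier? What do the two new bonds look like at each transition state? Where does each step end?

Begin with the barrier. For the energies, the setting, unless another is named: electronic energy, ωB97M-V/def2-TZVP//B3LYP-D3(BJ)/def2-SVP, the gas phase, with a barrier measured from the separated molecules. For these two aldehydes, going from the methoxymethyl member to the ethoxy member lowers the barrier in electronic energy above the separated molecules at ωB97M-V/def2-TZVP//B3LYP-D3(BJ)/def2-SVP in the gas phase by 3.6 kcal/mol, from 24.7 kcal/mol to 21.1 kcal/mol.

Now look at the two transition states, each of them endo. For what comes next, the bond orders are of Wiberg's kind, in the IAO basis and the charges are IAO charges, at B3LYP-D3(BJ)/def2-SVP. Along the path of the step, the transition state is central in both members.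

Take C9-C6 at the carbon that carries the chain, then C8-O3, then the charges on the four atoms these bonds join. Side by side, the two members are about the same in the C9-C6 distance, the C8-O3 distance, the charge on C9, the charge on C8, the charge on C6 and the charge on O3, all at the transition state.

Where does the step end? It ends in `CCOC[C@@H:6]1[CH2:9][C:4](Br)=[CH:2][CH2:8][O:3]1` for the ethoxy member and `COCC[C@@H:6]1[CH2:9][C:4](Br)=[CH:2][CH2:8][O:3]1` for the methoxymethyl member, each with the closed ring, bromine on C4 and the chain on C6. For these products, the reaction energy in electronic energy between the separate, relaxed molecules of the two sides at ωB97M-V/def2-TZVP//B3LYP-D3(BJ)/def2-SVP in the gas phase for the methoxymethyl member, -29.8 kcal/mol, and that for the ethoxy member, -29.9 kcal/mol, are about the same.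

Last, take the two barriers at the geometry's own level: the barrier in electronic energy above the separated molecules at B3LYP-D3(BJ)/def2-SVP in the gas phase for the ethoxy member, 14.7 kcal/mol, is lower than that for the methoxymethyl member, 19.5 kcal/mol.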